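`C[C:6]#[N+:9][CH2-:2].C[C:3]#[C:5]c1cc(F)cc(F)c1`

One group changes between these two reactions, the group on C5: you have 3,5-difluorophenyl in `C[C:3]#[C:5]c1cc(F)cc(F)c1` and benzyl in `C[C:3]#[C:5]Cc1ccccc1`. Both meet the same partner, `C[C:6]#[N+:9][CH2-:2]`. Here is the reaction of the 3,5-difluorophenyl member as drawn: `C[C:6]#[N+:9][CH2-:2].C[C:3]#[C:5]c1cc(F)cc(F)c1>>C[C:6]1=[N:9][CH2:2][C:3](C)=[C:5]1c1cc(F)cc(F)c1`. The benzyl member is drawn the same way, with its own group on C5.

Where does the changed group sit relative to the reacting atoms? Right on one of them. C5 gains a bond as C6-C5 forms, and C2-C3 is the other new bond. In the 3,5-difluorophenyl member the ring is bonded directly to C5, while in the benzyl member a methylene group stands between C5 and the ring.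

That leaves you with some open questions. Does the barrier move when the group changes? Do the two new bonds keep pace with each other? Do the charges on the reacting atoms shift?

Start with the barrier. Unless something else is named, an energy here is an electronic energy at ωB97M-V/def2-TZVP on geometries from B3LYP-D3(BJ)/def2-SVP in the gas phase, and a barrier is counted from the complex of the two partners. In the calculation, going from the benzyl member to the 3,5-difluorophenyl member lowers the barrier in electronic energy above the complex of the two partners at ωB97M-V/def2-TZVP//B3LYP-D3(BJ)/def2-SVP in the gas phase by 1.8 kcal/mol, from 14.5 kcal/mol to 12.7 kcal/mol.

Now turn to the two transition states. The bond orders are of Wiberg's kind, in the IAO basis and the charges are IAO charges, at B3LYP-D3(BJ)/def2-SVP. Where on the path do they stand? The transition state is early in both members.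

Take C6-C5 to begin with, the new bond on the atom that carries the group. Its partner in the same step is C2-C3. How do these two stand in the benzyl member? At the transition state of the benzyl member, C2-C3 and C6-C5 are about equally far along. And how evenly do the two new bonds change in each member? The synchronicity at the transition state of the 3,5-difluorophenyl member, 0.81, is smaller than that at the transition state of the benzyl member, 0.96.

What of C5 itself, the atom with the group? The two members are about the same in the mean share of their change in bond order that the two forming bonds have made and the charge on C5, all at the transition state.

Now you can look at its neighbours. C6 is the atom that meets C5, so ask what charge it carries. The charge on C6 at the transition state of the benzyl member, 0.05 e, is more negative than that at the transition state of the 3,5-difluorophenyl member, 0.08 e. C3 is the atom that meets C2. And the charge there? The charge on C3 at the transition state of the 3,5-difluorophenyl member, -0.05 e, is more positive than that at the transition state of the benzyl member, -0.08 e. On C2, the methylene end of the partner, the calculation has -0.26 e on C2 at the transition state of the benzyl member, and beside it stands -0.28 e on C2 at the transition state of the 3,5-difluorophenyl member.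

Where does the step end? In `C[C:6]1=[N:9][CH2:2][C:3](C)=[C:5]1c1cc(F)cc(F)c1` the ring runs through C6, N9, C2, C3 and C5, and the benzyl product has the same ring. For the energy of that end, the reaction energy in electronic energy between the minima at the two ends of the path at ωB97M-V/def2-TZVP//B3LYP-D3(BJ)/def2-SVP in the gas phase for the benzyl member, -90.6 kcal/mol, and that for the 3,5-difluorophenyl member, -90.7 kcal/mol, are about the same.

Come back to the barrier once more, now from the geometry calculation. There the calculation reports a barrier of 13.1 kcal/mol in electronic energy above the complex of the two partners at B3LYP-D3(BJ)/def2-SVP in the gas phase for the benzyl member. Beside it stands a barrier of 11.5 kcal/mol in electronic energy above the complex of the two partners at B3LYP-D3(BJ)/def2-SVP in the gas phase for the 3,5-difluorophenyl member.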